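`CC(=O)c1cc[n:9]cc1.[CH2:6]1[O:2][O:7]1`

Let's start at the nitrogen. On the left we have a pyridine ring whose N9 bears no substituent, with a ring carbon carrying a hydrogen on each side of it and an acetyl group on the ring carbon opposite. Beside it is a dioxirane, a three-membered ring of one carbon and two oxygens. Its carbon is C6, a methylene end, and its oxygens, O2 and O7, are bonded to each other. Written out, the step is `CC(=O)c1cc[n:9]cc1.[CH2:6]1[O:2][O:7]1>>CC(=O)c1cc[n+:9]([O-:2])cc1.[CH2:6]=[O:7]`.

The step drawn here, read from left to right, is an oxidation of a pyridine at nitrogen to its N-oxide by a dioxirane.

Reading the two sides, N9-O2 forms, while O2-O7 and O2-C6 break. O7-C6 rises to a double bond. How high is the saddle point between these two ends? And how many different numbers can carry the name barrier for that one saddle point?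

For our baseline, unless something else is named, an energy here is an electronic energy at ωB97M-V/def2-TZVP on geometries from B3LYP-D3(BJ)/def2-SVP in the gas phase and a barrier is counted from the separated molecules. The saddle point stands at a barrier of 22.2 kcal/mol in electronic energy above the separated molecules at ωB97M-V/def2-TZVP//B3LYP-D3(BJ)/def2-SVP in the gas phase.

Now we walk through the kinds of energy. Zero-point energy is the vibrational energy that a molecule keeps even in its lowest vibrational state. Putting it in, we arrive at a barrier of 22.0 kcal/mol in electronic energy with zero-point energy above the separated molecules at ωB97M-V/def2-TZVP//B3LYP-D3(BJ)/def2-SVP in the gas phase.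

Enthalpy is next, with a barrier of 22.0 kcal/mol in enthalpy above the separated molecules at ωB97M-V/def2-TZVP//B3LYP-D3(BJ)/def2-SVP in the gas phase.

Then comes free energy, at a barrier of 32.3 kcal/mol in free energy (harmonic, 1 atm) above the separated molecules at ωB97M-V/def2-TZVP//B3LYP-D3(BJ)/def2-SVP in the gas phase.

Next we take up the treatment of the low modes, which brings us to a barrier of 33.4 kcal/mol in free energy (low modes after Grimme, 1 atm) above the separated molecules at ωB97M-V/def2-TZVP//B3LYP-D3(BJ)/def2-SVP in the gas phase.

The standard state is the remaining choice, and we write down a barrier of 30.4 kcal/mol in free energy (harmonic, 1 M) above the separated molecules at ωB97M-V/def2-TZVP//B3LYP-D3(BJ)/def2-SVP in the gas phase. With the low modes treated as before, we have a barrier of 31.5 kcal/mol in free energy (low modes after Grimme, 1 M) above the separated molecules at ωB97M-V/def2-TZVP//B3LYP-D3(BJ)/def2-SVP in the gas phase.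

We turn now to the level of theory. Level after level on the same structures (the saddle point and the minima on both sides, from B3LYP-D3(BJ)/def2-SVP), the barrier in electronic energy above the separated molecules in the gas phase reads 11.5 kcal/mol at B3LYP-D3(BJ)/def2-SVP, 22.9 kcal/mol at M06-2X/6-311+G(d,p), 16.0 kcal/mol at PBE0-D3(BJ)/def2-TZVP, 17.8 kcal/mol at ωB97X-D/6-311+G(d,p) and 22.2 kcal/mol at ωB97M-V/def2-TZVP.

Last comes the surrounding continuum. Going from the gas phase to a conductor-like polarizable continuum model of acetonitrile at B3LYP-D3(BJ)/def2-SVP, in electronic energy, lowers the barrier, counted from the separated molecules, by 9.0 kcal/mol. For the other solvent, going from the gas phase to a conductor-like polarizable continuum model of toluene at B3LYP-D3(BJ)/def2-SVP, in electronic energy, lowers the barrier, counted from the separated molecules, by 4.6 kcal/mol.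

Where does the step lead? The step shows a reaction energy of -31.6 kcal/mol in electronic energy between the minima at the two ends of the path at ωB97M-V/def2-TZVP//B3LYP-D3(BJ)/def2-SVP in the gas phase. It also shows a reaction energy of -39.0 kcal/mol in electronic energy between the minima at the two ends of the path at B3LYP-D3(BJ)/def2-SVP in the gas phase.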